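For `COC(=O)O[c:5]1nc[cH:2][n:8][n:7]1.Fc1ccccc1[C:9]#[CH:6]>>COC(=O)O[c:5]1nc[cH:2][c:9](-c2ccccc2F)[cH:6]1.[N:8]#[N:7]`, how high is the barrier, and how far does that number differ from one level of theory to the next?

The bonds C5-C6 and C2-C9 have to form, and the bonds C5-N7 and N8-C2 have to break. C5 and C2 are carbons of the starting ring, and C5 carries the oxygen of the carbonate group. C6 and C9 are the two alkyne carbons, and C9 carries the fluorophenyl ring. N7 and N8, neighbours in the starting ring, leave as dinitrogen, and a pyridine ring remains. The step drawn here, read from left to right, is a Diels-Alder reaction of a triazine or pyridazine with an alkyne in which dinitrogen leaves in the same kinetic step. From the saddle point the path followed at this level leads down to the aromatic ring and dinitrogen and passes the bicyclic adduct's geometry without stopping at a minimum.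

The saddle point and the minima on both sides were optimised at B3LYP-D3(BJ)/def2-SVP in the gas phase, and every other level is a single point on those geometries. Which way, and by how much, does each of the other levels shift the barrier? What barrier stands at each level? Unless something else is named, an energy here is an electronic energy at B3LYP-D3(BJ)/def2-SVP in the gas phase and a barrier is counted from the separated molecules.

Start with a level that keeps the basis set: set against B3LYP-D3(BJ)/def2-SVP, B3LYP/def2-SVP//B3LYP-D3(BJ)/def2-SVP raises the barrier, counted from the separated molecules, by 10.1 kcal/mol; both barriers are in electronic energy in the gas phase. Next, a change of basis set alone: set against B3LYP-D3(BJ)/def2-SVP, B3LYP-D3(BJ)/def2-TZVP//B3LYP-D3(BJ)/def2-SVP raises the barrier, counted from the separated molecules, by 4.3 kcal/mol; both barriers are in electronic energy in the gas phase. Three further levels remain in the calculation. For the first of them, set against B3LYP-D3(BJ)/def2-SVP, ωB97M-V/def2-TZVP//B3LYP-D3(BJ)/def2-SVP raises the barrier, counted from the separated molecules, by 4.4 kcal/mol; both barriers are in electronic energy in the gas phase. For the second, set against B3LYP-D3(BJ)/def2-SVP, ωB97X-D/6-311+G(d,p)//B3LYP-D3(BJ)/def2-SVP raises the barrier, counted from the separated molecules, by 5.9 kcal/mol; both barriers are in electronic energy in the gas phase. For the third, set against B3LYP-D3(BJ)/def2-SVP, ωB97X-D/def2-TZVP//B3LYP-D3(BJ)/def2-SVP raises the barrier, counted from the separated molecules, by 7.9 kcal/mol; both barriers are in electronic energy in the gas phase.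

What, then, are the barriers themselves? In the calculation, with the saddle point and the minima on both sides kept as optimised at B3LYP-D3(BJ)/def2-SVP, the barrier in electronic energy above the separated molecules in the gas phase comes to 18.5 kcal/mol at B3LYP-D3(BJ)/def2-SVP, 28.6 kcal/mol at B3LYP/def2-SVP, 22.8 kcal/mol at B3LYP-D3(BJ)/def2-TZVP, 22.9 kcal/mol at ωB97M-V/def2-TZVP, 24.4 kcal/mol at ωB97X-D/6-311+G(d,p) and 26.4 kcal/mol at ωB97X-D/def2-TZVP.

How much energy separates the two sides of the equation? The calculation gives a -99.9 kcal/mol reaction energy between the separate, relaxed molecules of the two sides, in electronic energy at B3LYP-D3(BJ)/def2-SVP in the gas phase. In the same order of levels, next stands a -95.7 kcal/mol reaction energy between the separate, relaxed molecules of the two sides, in electronic energy at B3LYP/def2-SVP//B3LYP-D3(BJ)/def2-SVP in the gas phase. Then comes a -98.9 kcal/mol reaction energy between the separate, relaxed molecules of the two sides, in electronic energy at B3LYP-D3(BJ)/def2-TZVP//B3LYP-D3(BJ)/def2-SVP in the gas phase. The fourth entry is a -102.1 kcal/mol reaction energy between the separate, relaxed molecules of the two sides, in electronic energy at ωB97M-V/def2-TZVP//B3LYP-D3(BJ)/def2-SVP in the gas phase. The remaining two are a -101.2 kcal/mol reaction energy between the separate, relaxed molecules of the two sides, in electronic energy at ωB97X-D/6-311+G(d,p)//B3LYP-D3(BJ)/def2-SVP in the gas phase and a -100.8 kcal/mol reaction energy between the separate, relaxed molecules of the two sides, in electronic energy at ωB97X-D/def2-TZVP//B3LYP-D3(BJ)/def2-SVP in the gas phase.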